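`C/[N:8]=[C:2](\O)[CH2:1][C:9](=O)O`

A: Start with the bonds. C9-N8 forms and C1-C9 breaks: the carboxyl carbon C9 leaves the methylene carbon C1 and ends on the imine nitrogen N8.
B: Show me both ends of the step.
A: The reactant is `C/[N:8]=[C:2](\O)[CH2:1][C:9](=O)O`, the product `C[N:8]([C:9](=O)O)[C:2](O)=[CH2:1]`. In the drawn structures C1-C2 rises to a double bond and C2-N8 drops to a single bond. C2 keeps its hydroxyl group and N8 keeps its methyl group.
B: Which atoms take part at the saddle point?
A: C1, C2, N8 and C9. At the transition state the reacting atoms form a ring of four atoms.
B: Then the open questions. How high is the barrier, and how far does the number differ from one level to another?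
A: The convention comes before any energy: energies are given in electronic energy at B3LYP-D3(BJ)/def2-SVP in the gas phase, unless something else is named, and a barrier is counted from the minimum at the reactant end of the path. The saddle point and the minima on both sides were optimised there, and the other levels are single points on those structures.
B: The geometry's own level, then.
A: For the migration of the carboxyl group the calculation finds a barrier in electronic energy above the minimum at the reactant end of the path at B3LYP-D3(BJ)/def2-SVP in the gas phase that comes to 46.5 kcal/mol.
B: And between the two minima?
A: The same calculation yields a reaction energy in electronic energy between the minima at the two ends of the path at B3LYP-D3(BJ)/def2-SVP in the gas phase that comes to 0.3 kcal/mol.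
B: Next, the same functional and basis set with the dispersion term left out. What comes out?
A: The computed value is a barrier in electronic energy above the minimum at the reactant end of the path at B3LYP/def2-SVP//B3LYP-D3(BJ)/def2-SVP in the gas phase that comes to 47.0 kcal/mol. As for the shift, at B3LYP-D3(BJ)/def2-SVP, in electronic energy, the D3(BJ) dispersion term moves the barrier, counted from the minimum at the reactant end of the path, by 0.5 kcal/mol, which counts as about the same. The two ends are separated by a reaction energy in electronic energy between the minima at the two ends of the path at B3LYP/def2-SVP//B3LYP-D3(BJ)/def2-SVP in the gas phase that comes to 1.2 kcal/mol.
B: That leaves the third level. What does it give for the two ends?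
A: It puts between them a reaction energy in electronic energy between the minima at the two ends of the path at ωB97M-V/def2-TZVP//B3LYP-D3(BJ)/def2-SVP in the gas phase that comes to 2.7 kcal/mol.
B: And for the barrier?
A: The single points lead to a barrier in electronic energy above the minimum at the reactant end of the path at ωB97M-V/def2-TZVP//B3LYP-D3(BJ)/def2-SVP in the gas phase that comes to 47.4 kcal/mol.
B: What is the shift against the geometry's own level?
A: Here, in electronic energy in the gas phase, the change from B3LYP-D3(BJ)/def2-SVP to ωB97M-V/def2-TZVP//B3LYP-D3(BJ)/def2-SVP moves the barrier, counted from the minimum at the reactant end of the path, by 0.9 kcal/mol, which counts as about the same.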